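Start with the drawing: `c1coc([C:3](=[O:5])/[CH:2]=[CH:7]\[O:8][SiH3:9])c1>>c1coc(/[C:3]([O:5][SiH3:9])=[CH:2]/[CH:7]=[O:8])c1`. On the left, a silyl group sits on O8, and O8 sits on C7. C7 is double-bonded to C2, and C2 is joined to C3. C3 carries the carbonyl oxygen O5 and a furan ring.

The step drawn here, read from left to right, is a 1,5-shift of a silyl group between the two oxygens of a silyl enol ether of a 1,3-dicarbonyl compound.

What has to change? The O5-Si9 bond forms and the O8-Si9 bond breaks. C2-C7 drops to a single bond, and C3-C2 rises to a double bond. O5-C3 drops to a single bond, and C7-O8 rises to a double bond. On the right, C7 is an aldehyde carbon and the silyl group sits on O5.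

How high should the barrier be? The forecaster pictured silicon passing through a trigonal-bipyramidal arrangement between the two oxygens. The forecaster reasoned that silicon would take a fifth partner comfortably and that no charge separation of consequence would build up. The forecaster expected some cost all the same, since the chain would have to flatten for silicon to reach O5.

And which side should be favoured? The forecaster thought a ketone should be favoured over an aldehyde, and that the furan ring should stabilise the carbonyl attached to it. The forecaster expected the product to recover part of that loss, with the furan ring and the siloxy group on one alkene carbon. The forecaster concluded that the product should lie uphill of the reactant.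

Now you need a common footing for the energies. The level is ωB97M-V/def2-TZVP//B3LYP-D3(BJ)/def2-SVP in the gas phase and the energies are given in electronic energy, unless something else is named; a barrier is counted from the reactant at its lowest located minimum.

How high is the saddle point, then? The calculation arrives at a barrier of 4.6 kcal/mol in electronic energy above the reactant at its lowest located minimum at ωB97M-V/def2-TZVP//B3LYP-D3(BJ)/def2-SVP in the gas phase. The blind forecast of 18.0 kcal/mol for the barrier in electronic energy above the reactant at its lowest located minimum at ωB97M-V/def2-TZVP//B3LYP-D3(BJ)/def2-SVP in the gas phase was 13.4 kcal/mol too high.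

What happens if you keep the geometries and change the method? With the saddle point and the minima on both sides kept as optimised at B3LYP-D3(BJ)/def2-SVP, the barrier in electronic energy above the reactant at its lowest located minimum in the gas phase comes to 4.9 kcal/mol at B3LYP-D3(BJ)/def2-SVP, 3.8 kcal/mol at B3LYP-D3(BJ)/6-31G(d), 6.3 kcal/mol at M06-2X/6-311+G(d,p), 5.6 kcal/mol at ωB97X-D/def2-TZVP and 4.6 kcal/mol at ωB97M-V/def2-TZVP.

You can also read each method against the one that made the geometries. In one direction, set against B3LYP-D3(BJ)/def2-SVP, B3LYP-D3(BJ)/6-31G(d)//B3LYP-D3(BJ)/def2-SVP lowers the barrier, counted from the reactant at its lowest located minimum, by 1.1 kcal/mol, both in electronic energy in the gas phase. In the other direction, set against B3LYP-D3(BJ)/def2-SVP, M06-2X/6-311+G(d,p)//B3LYP-D3(BJ)/def2-SVP raises the barrier, counted from the reactant at its lowest located minimum, by 1.4 kcal/mol, both in electronic energy in the gas phase. For the third comparison, set against B3LYP-D3(BJ)/def2-SVP, ωB97X-D/def2-TZVP//B3LYP-D3(BJ)/def2-SVP moves the barrier, counted from the reactant at its lowest located minimum, by 0.7 kcal/mol, which counts as about the same, both in electronic energy in the gas phase.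

Where does the step lead? The step ends with a reaction energy in electronic energy between the minima at the two ends of the path at ωB97M-V/def2-TZVP//B3LYP-D3(BJ)/def2-SVP in the gas phase that comes to 1.0 kcal/mol. The step shows a reaction energy in electronic energy between the minima at the two ends of the path at B3LYP-D3(BJ)/def2-SVP in the gas phase that comes to 0.5 kcal/mol. The calculation also has a reaction energy in electronic energy between the separate, relaxed molecules of the two sides at ωB97M-V/def2-TZVP//B3LYP-D3(BJ)/def2-SVP in the gas phase that comes to 1.0 kcal/mol. The blind forecast of 3.0 kcal/mol for the reaction energy in electronic energy between the separate, relaxed molecules of the two sides at ωB97M-V/def2-TZVP//B3LYP-D3(BJ)/def2-SVP in the gas phase was 2.0 kcal/mol too high, which counts as a hit.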